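`O=C(O)CC/[CH:2]=[O+:6]/[O-:3]`

Student: When a paper quotes a barrier for this ring closure, how far does the number depend on the level that produced it?

Tutor: Begin with the bonds. C2-O3 forms, and that is the only new bond of the step. C2-O6 is drawn double in the reactant and drops to a single bond in the product. The reactant is `O=C(O)CC/[CH:2]=[O+:6]/[O-:3]`: C2 carries one hydrogen and the chain that ends in the carboxylic acid group, O6 bears the formal positive charge, and O3, the terminal oxygen, bears the formal negative charge. O3 is already bonded to O6, so joining it to C2 closes a ring. The product `O=C(O)CC[CH:2]1[O:3][O:6]1` holds a three-membered ring of one carbon and two oxygens, and both formal charges are gone. The acid group and the two methylene groups appear unchanged on both sides.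

Now the energies need a convention. In what follows, barriers are counted from the minimum at the reactant end of the path; unless something else is named they are given in electronic energy, in the gas phase, at B3LYP-D3(BJ)/def2-SVP. The saddle point and the two minima were optimised at that level, and every other level is a single point on those structures. Two questions are open. How high is the climb from the open form to the saddle point? And what does each of the other levels make of it?

For the geometry's own level, the climb comes out as a barrier of 18.7 kcal/mol in electronic energy above the minimum at the reactant end of the path at B3LYP-D3(BJ)/def2-SVP in the gas phase. The ring closure then ends with a reaction energy of -24.7 kcal/mol in electronic energy between the minima at the two ends of the path at B3LYP-D3(BJ)/def2-SVP in the gas phase.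

Take the nearest relative in name next, the level that leaves out the dispersion term. Here the calculation finds a barrier of 19.3 kcal/mol in electronic energy above the minimum at the reactant end of the path at B3LYP/def2-SVP//B3LYP-D3(BJ)/def2-SVP in the gas phase. As for that term, at B3LYP-D3(BJ)/def2-SVP, in electronic energy, the D3(BJ) dispersion term moves the barrier, counted from the minimum at the reactant end of the path, by 0.6 kcal/mol, which counts as about the same. The closed ring is reached with a reaction energy of -24.3 kcal/mol in electronic energy between the minima at the two ends of the path at B3LYP/def2-SVP//B3LYP-D3(BJ)/def2-SVP in the gas phase.

Next come the two levels with the triple-zeta basis set. One of them yields a barrier of 18.2 kcal/mol in electronic energy above the minimum at the reactant end of the path at M06-2X/def2-TZVP//B3LYP-D3(BJ)/def2-SVP in the gas phase. Set against the starting level, going from B3LYP-D3(BJ)/def2-SVP to M06-2X/def2-TZVP//B3LYP-D3(BJ)/def2-SVP, in electronic energy in the gas phase, moves the barrier, counted from the minimum at the reactant end of the path, by 0.5 kcal/mol, which counts as about the same. Its value for the whole step is a reaction energy of -30.9 kcal/mol in electronic energy between the minima at the two ends of the path at M06-2X/def2-TZVP//B3LYP-D3(BJ)/def2-SVP in the gas phase.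

What does the remaining level say? For the whole step it returns a reaction energy of -29.5 kcal/mol in electronic energy between the minima at the two ends of the path at ωB97M-V/def2-TZVP//B3LYP-D3(BJ)/def2-SVP in the gas phase. For the climb it has a barrier of 15.6 kcal/mol in electronic energy above the minimum at the reactant end of the path at ωB97M-V/def2-TZVP//B3LYP-D3(BJ)/def2-SVP in the gas phase. Against the geometry's own level, going from B3LYP-D3(BJ)/def2-SVP to ωB97M-V/def2-TZVP//B3LYP-D3(BJ)/def2-SVP, in electronic energy in the gas phase, lowers the barrier, counted from the minimum at the reactant end of the path, by 3.2 kcal/mol.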